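The dipole `[CH2:3]=[N+:9](C)[N-:4]C(=O)C(F)(F)F` carries a trifluoroacetyl group on N4 and a methyl group on N9, and C3 is a methylene end. The cyclopropyl member pairs it with `[CH2:8]=[CH:1]C1CC1`, the allyl member with `C=CC[CH:1]=[CH2:8]`. Each partner has a methylene end, C8, and bears its one group on C1. In the cyclopropyl member the reaction is drawn as `C[N+:9](=[CH2:3])[N-:4]C(=O)C(F)(F)F.C1CC1[CH:1]=[CH2:8]>>C[N:9]1[CH2:3][CH2:8][C@H:1](C2CC2)[N:4]1C(=O)C(F)(F)F`, and the allyl member forms the same two bonds: C3-C8 forms and N4-C1 forms. The one change therefore sits directly on C1, an atom that gains a bond. The allyl group has a second double bond, one saturated carbon away from C1.

What should that group do to the barrier? The forecaster reasoned that the trifluoroacetyl group would pull electron density from the dipole. It reasoned that the barrier should then depend chiefly on how readily the alkene would give up electrons. The forecaster judged that the allyl group would act as a simple alkyl group, a mild donor. The cyclopropyl ring was expected to conjugate with the double bond as a genuine donor. It would raise the alkene's occupied pi orbital and narrow the gap to the dipole's empty orbital. The forecaster concluded that the cyclopropyl member would have the lower barrier and guessed a size for the gap.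

Here the level is ωB97M-V/def2-TZVP//B3LYP-D3(BJ)/def2-SVP in the gas phase, energies are told in electronic energy and a barrier is measured from the separated molecules, save where something else is named. The blind forecast that the cyclopropyl member would have the lower barrier holds: the barrier in electronic energy above the separated molecules at ωB97M-V/def2-TZVP//B3LYP-D3(BJ)/def2-SVP in the gas phase for the allyl member, 10.0 kcal/mol, is higher than that for the cyclopropyl member, 8.2 kcal/mol. On the size of the gap, the blind forecast of 1.5 kcal/mol for the gap by which the cyclopropyl member would lie below the other, both barriers taken in electronic energy above the separated molecules at ωB97M-V/def2-TZVP//B3LYP-D3(BJ)/def2-SVP in the gas phase, came out 0.3 kcal/mol too small, which counts as a hit. Set side by side, the barrier in electronic energy above the separated molecules at ωB97M-V/def2-TZVP//B3LYP-D3(BJ)/def2-SVP in the gas phase of the allyl member lies 1.8 kcal/mol above that of the cyclopropyl member.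

What do the two transition states look like? Both are exo. Charges are IAO charges and bond orders are Wiberg bond orders in the IAO basis, at B3LYP-D3(BJ)/def2-SVP. The transition state is early in both members. The varied group stands on C1. The bond to ask about next is N4-C1. At the transition state of the cyclopropyl member, N4-C1 is less advanced than C3-C8, and at the transition state of the allyl member, N4-C1 is less advanced than C3-C8.

How do the members compare in progress, charges and evenness of bond change? The two members are about the same in the mean share of their change in bond order that the two forming bonds have made, the charge on C3, the charge on N4, the charge on C8, the charge on C1 and the synchronicity, all at the transition state.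

Where does each step end? The products are `CN1CC[C@H](C2CC2)N1C(=O)C(F)(F)F` and `C=CC[C@H]1CCN(C)N1C(=O)C(F)(F)F`, and the reaction energy in electronic energy between the separate, relaxed molecules of the two sides at ωB97M-V/def2-TZVP//B3LYP-D3(BJ)/def2-SVP in the gas phase for the cyclopropyl member, -45.9 kcal/mol, is higher than that for the allyl member, -49.3 kcal/mol.

The method that built the geometries has its own pair of barriers: the barrier in electronic energy above the separated molecules at B3LYP-D3(BJ)/def2-SVP in the gas phase for the cyclopropyl member, 1.5 kcal/mol, is lower than that for the allyl member, 2.7 kcal/mol.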